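The tert-butyl member: `CC(C)(C)C[C:1]1([Cl:2])[N:4]=[N:6]1>>CC(C)(C)C[C:1][Cl:2].[N:4]#[N:6]`. The methoxycarbonyloxy member: `COC(=O)OC[C:1]1([Cl:2])[N:4]=[N:6]1>>COC(=O)OC[C:1][Cl:2].[N:4]#[N:6]`. The two reactions shown share their class: either one, taken from left to right as drawn, is a loss of dinitrogen from a diazirine to a carbene.

Common to the tert-butyl member and the methoxycarbonyloxy member: the left-hand side is one molecule, built around a three-membered ring of C1, N4 and N6, with N4 and N6 joined by a double bond and Cl2 on C1. C1 also carries a methylene carbon, and the substituent hangs from that carbon. The right-hand side is two molecules in each member: the carbene, where C1 has Cl2 and the methylene carbon as its only neighbours, and dinitrogen, made of N4 and N6. Two bonds break, C1-N4 and C1-N6, and the ring is gone. No bond forms between atoms that were unconnected on the left; N4-N6, drawn double in the ring, is drawn triple on the right.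

The one changed group is tert-butyl in one member and methoxycarbonyloxy in the other. In the tert-butyl member, its quaternary carbon is bonded to the methylene carbon. In the methoxycarbonyloxy member, an oxygen takes that place, and this oxygen carries the carbonyl carbon with its methoxy group. On both sides of both reactions the group sits off the reacting atoms, two bonds from C1, with the methylene carbon between.

Lower means further towards the negative; at 1.0 kcal/mol or less apart, two reaction energies are too close to call; the four reaction energies are electronic energies, computed for the gas phase; the structures of reactants and products were optimised once, at B3LYP-D3(BJ)/def2-SVP, and both levels use them; either member's reaction energy is a difference between the separate, relaxed molecules of the two sides: right-hand side less left-hand side. The tert-butyl member's reaction energy at M06-2X/def2-TZVP amounts to 9.5 kcal/mol, the methoxycarbonyloxy member's to 8.2 kcal/mol: a difference of 1.3 kcal/mol, and the methoxycarbonyloxy member lies lower. For the reaction energy at ωB97M-V/def2-TZVP the calculation returns 6.7 kcal/mol for the tert-butyl member and 5.4 kcal/mol for the methoxycarbonyloxy member: a difference of 1.3 kcal/mol, and the methoxycarbonyloxy member lies lower. The difference, the methoxycarbonyloxy member's reaction energy less the tert-butyl member's, is what a formal exchange would cost or give: the methoxycarbonyloxy member's reaction forwards together with the tert-butyl member's backwards. On going from M06-2X/def2-TZVP to ωB97M-V/def2-TZVP the reaction energy of the tert-butyl member shifts by -2.8 kcal/mol, the one of the methoxycarbonyloxy member by -2.8 kcal/mol; the difference is -1.3 kcal/mol both times: unchanged to the tenth. For this class the count runs over 102 pairs, which draw on 78 reactions: this change of level shifts a reaction energy by 2.8 kcal/mol and the difference within a pair by 0.2 kcal/mol, median sizes; in eight pairs out of ten the difference changes by at most 0.5 kcal/mol; ranking is possible at M06-2X/def2-TZVP for 58 pairs: at ωB97M-V/def2-TZVP the ranking comes out the same in 57, opposite in none, too close to call in 1; this pair was itself counted for the class. Given a further pair from this class, the difference at M06-2X/def2-TZVP is kept as the estimate at ωB97M-V/def2-TZVP, with 0.5 kcal/mol either way covering eight cases out of ten; the lower member stays the lower in 57 of 58 pairs that can be ranked; single reaction energies are shifted at least twice as much, 2.8 kcal/mol against 0.2 kcal/mol in the median; whether either level is right in itself, these counts do not say. The rule holds exactly here: the difference is the same to the tenth at both settings; and the methoxycarbonyloxy member keeps the lower reaction energy from M06-2X/def2-TZVP to ωB97M-V/def2-TZVP.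

How often such an estimate holds was counted on some computed cases of the class; for further cases it may hold less often.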